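`C[C@@H:8]1[O:4][C:6](=O)[CH2:2][CH:7]=[C:1]1c1cccc(C(F)(F)F)c1`

Start with the drawing. C8 carries a methyl group and one hydrogen, and it is joined to the ring oxygen O4 and to C1. C1 carries an aryl ring with a trifluoromethyl group in the meta position, and C1 is doubly bonded to C7. C7 is joined to the methylene carbon C2, C2 to the carbonyl carbon C6, and C6 back to O4. The ring as drawn has six atoms, five carbons and one oxygen.

The step as drawn is `C[C@@H:8]1[O:4][C:6](=O)[CH2:2][CH:7]=[C:1]1c1cccc(C(F)(F)F)c1>>C/[CH:8]=[C:1](\c1cccc(C(F)(F)F)c1)[CH:7]=[CH2:2].O=[C:6]=[O:4]`. As drawn, from left to right, this step is a retro-hetero-Diels-Alder loss of carbon dioxide from a 3,6-dihydro-2-pyranone to a diene. C2-C6 and C8-O4 break. C1-C7 drops to a single bond, C2-C7 rises to a double bond, C1-C8 rises to a double bond, and O4-C6 rises to a double bond in the carbon dioxide.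

The forecaster reasoned that six electrons would shift around the ring in one cycle through a single transition state. It expected C8-O4 to stretch ahead of C2-C6. Loosening C8-O4 should build up allylic character, which the forecaster mistakenly thought the aryl group on C1 could spread out; C1 is the middle carbon of that allyl unit, and the charge falls on its ends, C8 and C7. On the forecaster's premise, breaking C2-C6 should leave a less stabilized partial charge on C2. The forecaster judged that the energy change would be close to thermoneutral, so the transition state should sit near the middle of the path. From its mistaken premise about the allyl unit, the forecaster assumed that the aryl group would ease the carbon-oxygen cleavage, and it reasoned from there to its figure for the barrier.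

Now to the calculation. The bond orders are of Wiberg's kind, in the IAO basis and the charges are IAO charges. Barriers are counted from the minimum at the reactant end of the path; unless something else is named they are given in electronic energy, in the gas phase, at B3LYP-D3(BJ)/def2-SVP.

The two bonds to watch are C2-C6 and C8-O4. At 1% of the stretch of the path in which the bonds change the electronic energy at B3LYP-D3(BJ)/def2-SVP in the gas phase is 12.7 kcal/mol above the minimum at the reactant end of the path, with C2-C6 at 1.53 Å (bond order 0.94), C8-O4 at 1.59 Å (0.83).

Where does the transition state lie? The transition state lies at 53% of the stretch of the path in which the bonds change. The blind forecast that the transition state would be central holds: judged by how far the bond changes have come, the transition state is central.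

Height comes next. The calculation gives a 37.0 kcal/mol barrier in electronic energy above the minimum at the reactant end of the path at B3LYP-D3(BJ)/def2-SVP in the gas phase. A second level gives a 42.3 kcal/mol barrier in electronic energy above the minimum at the reactant end of the path at ωB97M-V/def2-TZVP//B3LYP-D3(BJ)/def2-SVP in the gas phase. The blind forecast of 40.0 kcal/mol for the barrier in electronic energy above the minimum at the reactant end of the path at B3LYP-D3(BJ)/def2-SVP in the gas phase lies 3.0 kcal/mol over the calculated value.

Do the two bonds change together or one after the other? The blind forecast that C8-O4 would change before C2-C6 along the path holds: along the path C8-O4 changes before C2-C6. C8-O4 reaches half of its change at 40% of the stretch of the path in which the bonds change, and C2-C6 reaches half of its change at 61% of that stretch. At the transition state, C2-C6 is less advanced than C8-O4.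

The bonds to read now are C2-C6 and C8-O4. At 75% of the stretch of the path in which the bonds change the electronic energy at B3LYP-D3(BJ)/def2-SVP in the gas phase is 30.5 kcal/mol above the minimum at the reactant end of the path, with C2-C6 at 2.06 Å (bond order 0.27), C8-O4 at 2.35 Å (0.08).

The point at 75% of that stretch is not the path's end: its energy stands 29.4 kcal/mol above the minimum at the product end of the path. The calculation gives a 1.1 kcal/mol reaction energy in electronic energy between the minima at the two ends of the path at B3LYP-D3(BJ)/def2-SVP in the gas phase.

The blind forecast that the path would run in one stage holds: the path runs in one stage.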